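The question: how high is the barrier of this step, and how far does the number differ from one level of theory to the next on one set of optimised structures?

The step as drawn is `Fc1ccc([N:4]=[N+:1]=[N-:3])cc1.CC[C:8]#[CH:2]>>CC[c:8]1[n:3][n:1][n:4](-c2ccc(F)cc2)[cH:2]1`. In the azide, N4 carries the benzene ring, which has a fluorine at the position opposite N4. N1 is the central nitrogen and bears the formal positive charge, and N3 is the terminal nitrogen and bears the formal negative charge. In the alkyne, C2 is the terminal carbon and keeps its hydrogen, while C8 carries the ethyl group. Two bonds form: N4-C2 and N3-C8. The product is drawn with a five-membered ring of three nitrogens and two carbons. The step drawn here, read from left to right, is a 1,3-dipolar cycloaddition of an azide to an alkyne.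

The saddle point and the minima on both sides were optimised at B3LYP-D3(BJ)/def2-SVP, and every other level named here is a single point on those structures. What barrier does each level give, and how many kilocalories separate the two sides of the step? The setting, unless another is named: electronic energy, B3LYP-D3(BJ)/def2-SVP, the gas phase, with a barrier measured from the separated molecules.

The geometry's own level gives a barrier that comes to 14.5 kcal/mol above the separated molecules, in electronic energy at B3LYP-D3(BJ)/def2-SVP in the gas phase. What appears when the dispersion term is left out of that level? The calculation has a barrier that comes to 19.7 kcal/mol above the separated molecules, in electronic energy at B3LYP/def2-SVP//B3LYP-D3(BJ)/def2-SVP in the gas phase. A change of basis set comes next, with a barrier that comes to 18.2 kcal/mol above the separated molecules, in electronic energy at B3LYP/6-31G(d)//B3LYP-D3(BJ)/def2-SVP in the gas phase. The next name on the list brings a barrier that comes to 18.5 kcal/mol above the separated molecules, in electronic energy at M06-2X/6-31G(d)//B3LYP-D3(BJ)/def2-SVP in the gas phase, and its partner with the other basis set brings a barrier that comes to 23.0 kcal/mol above the separated molecules, in electronic energy at M06-2X/def2-TZVP//B3LYP-D3(BJ)/def2-SVP in the gas phase. The sixth level yields a barrier that comes to 14.5 kcal/mol above the separated molecules, in electronic energy at PBE0-D3(BJ)/def2-SVP//B3LYP-D3(BJ)/def2-SVP in the gas phase.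

Now the two sides of the step, in the same order of levels. The geometry's own level has a -71.0 kcal/mol reaction energy between the separate, relaxed molecules of the two sides, in electronic energy at B3LYP-D3(BJ)/def2-SVP in the gas phase, and the next level has a -65.4 kcal/mol reaction energy between the separate, relaxed molecules of the two sides, in electronic energy at B3LYP/def2-SVP//B3LYP-D3(BJ)/def2-SVP in the gas phase. Then come a -67.4 kcal/mol reaction energy between the separate, relaxed molecules of the two sides, in electronic energy at B3LYP/6-31G(d)//B3LYP-D3(BJ)/def2-SVP in the gas phase and a -76.4 kcal/mol reaction energy between the separate, relaxed molecules of the two sides, in electronic energy at M06-2X/6-31G(d)//B3LYP-D3(BJ)/def2-SVP in the gas phase. The list closes with a -68.0 kcal/mol reaction energy between the separate, relaxed molecules of the two sides, in electronic energy at M06-2X/def2-TZVP//B3LYP-D3(BJ)/def2-SVP in the gas phase and a -80.1 kcal/mol reaction energy between the separate, relaxed molecules of the two sides, in electronic energy at PBE0-D3(BJ)/def2-SVP//B3LYP-D3(BJ)/def2-SVP in the gas phase.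

How far does each barrier stand from the value at the geometry's own level? The dispersion term has a line of its own: at B3LYP-D3(BJ)/def2-SVP, in electronic energy, the D3(BJ) dispersion term lowers the barrier, counted from the separated molecules, by 5.2 kcal/mol. For the change of basis set together with the removal of the dispersion term, going from B3LYP-D3(BJ)/def2-SVP to B3LYP/6-31G(d)//B3LYP-D3(BJ)/def2-SVP, in electronic energy in the gas phase, raises the barrier, counted from the separated molecules, by 3.7 kcal/mol. The next pair of levels runs likewise: going from B3LYP-D3(BJ)/def2-SVP to M06-2X/6-31G(d)//B3LYP-D3(BJ)/def2-SVP, in electronic energy in the gas phase, raises the barrier, counted from the separated molecules, by 4.0 kcal/mol. With the other basis set, going from B3LYP-D3(BJ)/def2-SVP to M06-2X/def2-TZVP//B3LYP-D3(BJ)/def2-SVP, in electronic energy in the gas phase, raises the barrier, counted from the separated molecules, by 8.5 kcal/mol. The sixth level remains: going from B3LYP-D3(BJ)/def2-SVP to PBE0-D3(BJ)/def2-SVP//B3LYP-D3(BJ)/def2-SVP, in electronic energy in the gas phase, moves the barrier, counted from the separated molecules, by 0.0 kcal/mol: the two values count as about the same.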